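Let us begin with what the drawing gives us. In `c1ccc([N+:2](=[CH2:1])[O-:7])cc1` the phenyl ring sits on N2, O7 sits on N2 as well, and C1 is a bare methylene end. In `C/[CH:5]=[CH:6]\[N+](=O)[O-]` the double bond runs between C5 and C6, with a methyl group on C5 and the nitro group on C6. So each end of the three-atom unit can meet either alkene carbon, and we have a fork.

One branch joins C1 to C5 and O7 to C6, and the nitro-bearing carbon ends up at oxygen: `c1ccc([N+:2](=[CH2:1])[O-:7])cc1.C/[CH:5]=[CH:6]\[N+](=O)[O-]>>C[C@H:5]1[CH2:1][N:2](c2ccccc2)[O:7][C@H:6]1[N+](=O)[O-]`. The other branch joins C1 to C6 and O7 to C5, and the nitro-bearing carbon ends up at carbon: `c1ccc([N+:2](=[CH2:1])[O-:7])cc1.C/[CH:5]=[CH:6]\[N+](=O)[O-]>>C[C@H:5]1[O:7][N:2](c2ccccc2)[CH2:1][C@H:6]1[N+](=O)[O-]`. On either branch two bonds form, the reacting atoms make a ring of five atoms, and C1-N2 drops to a single bond, as does the bond between C5 and C6. Each branch then goes by two names, exo and endo, with the nitro group as the reference group. That gives us four paths on the board.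

What might one say before any calculation? From the structures one would expect O7 to be the nucleophilic end of the dipole. The forecaster reasoned that the empty orbital of the alkene would sit mainly on C5. The forecaster argued that C6 would be the better partner for C1. The forecaster expected that O7 would therefore go to C5 and C1 to C6. The forecaster expected that both paths with O7 on C6 would have the higher barriers. On exo against endo, the forecaster judged that repulsion around an endo nitro group would outweigh any attraction. The forecaster expected that the barriers would rise from exo at carbon through endo at carbon and exo at oxygen to endo at oxygen.

Unless the sentence names something else, read every energy as electronic energy at ωB97M-V/def2-TZVP on geometries from B3LYP-D3(BJ)/def2-SVP in the gas phase and every barrier as measured from the separated molecules. For the four barriers, the blind forecast that the barriers would rise in the order the exo nitro-bearing carbon at carbon path, the endo nitro-bearing carbon at carbon path, the exo nitro-bearing carbon at oxygen path and the endo nitro-bearing carbon at oxygen path holds as far as the calculation tells them apart: in rising order of the barrier in electronic energy above the separated molecules at ωB97M-V/def2-TZVP//B3LYP-D3(BJ)/def2-SVP in the gas phase: the exo nitro-bearing carbon at carbon path, 3.0 kcal/mol; the endo nitro-bearing carbon at carbon path, 4.9 kcal/mol; the exo nitro-bearing carbon at oxygen path, 7.3 kcal/mol, and the endo nitro-bearing carbon at oxygen path, 8.0 kcal/mol, about the same.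

Let us look at the two names on one branch. Inside the pair at carbon, the barrier in electronic energy above the separated molecules at ωB97M-V/def2-TZVP//B3LYP-D3(BJ)/def2-SVP in the gas phase of the exo nitro-bearing carbon at carbon path lies 1.9 kcal/mol below that of the endo nitro-bearing carbon at carbon path. The exo nitro-bearing carbon at carbon path is favoured over the endo nitro-bearing carbon at carbon path, of the paths computed. Now we cross the fork and stay with exo: the barrier in electronic energy above the separated molecules at ωB97M-V/def2-TZVP//B3LYP-D3(BJ)/def2-SVP in the gas phase of the exo nitro-bearing carbon at carbon path lies 4.3 kcal/mol below that of the exo nitro-bearing carbon at oxygen path. The series as a whole spans a range of 5.0 kcal/mol between the lowest and the highest value of the barrier in electronic energy above the separated molecules at ωB97M-V/def2-TZVP//B3LYP-D3(BJ)/def2-SVP in the gas phase in the series.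

What do the two sides of the reaction come to? In rising order of the reaction energy in electronic energy between the separate, relaxed molecules of the two sides at ωB97M-V/def2-TZVP//B3LYP-D3(BJ)/def2-SVP in the gas phase: the endo nitro-bearing carbon at oxygen path, -42.2 kcal/mol, and the exo nitro-bearing carbon at oxygen path, -42.2 kcal/mol, and the exo nitro-bearing carbon at carbon path, -41.7 kcal/mol, about the same; the endo nitro-bearing carbon at carbon path, -39.3 kcal/mol.

Now we step back to the transition states themselves. The charges are IAO charges and the bond orders are of Wiberg's kind, in the IAO basis, at B3LYP-D3(BJ)/def2-SVP. The transition state is early in all four paths. Path by path, we start on the oxygen branch: on average the two forming bonds stand at 34% of their change in bond order at the transition state of the exo nitro-bearing carbon at oxygen path. Its endo partner comes next: on average the two forming bonds stand at 36% of their change in bond order at the transition state of the endo nitro-bearing carbon at oxygen path. On the carbon branch, on average the two forming bonds stand at 36% of their change in bond order at the transition state of the endo nitro-bearing carbon at carbon path. Its exo partner completes the four: on average the two forming bonds stand at 35% of their change in bond order at the transition state of the exo nitro-bearing carbon at carbon path.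

How evenly do the two forming bonds share the work? In rising order of the synchronicity at the transition state: the endo nitro-bearing carbon at oxygen path, 0.69, and the exo nitro-bearing carbon at oxygen path, 0.70, about the same; the endo nitro-bearing carbon at carbon path, 0.89, and the exo nitro-bearing carbon at carbon path, 0.89, about the same. We can go one step further on the oxygen branch. There, at the transition state of the exo nitro-bearing carbon at oxygen path, C1-C5 is further along than O7-C6. The endo side reads alike: at the transition state of the endo nitro-bearing carbon at oxygen path, C1-C5 is further along than O7-C6.

Let us write the charges on the two alkene carbons beside each other, taking the exo paths. On the oxygen branch we find -0.12 e on C5 at the transition state of the exo nitro-bearing carbon at oxygen path and -0.08 e on C6. On the carbon branch we find -0.17 e on C6 at the transition state of the exo nitro-bearing carbon at carbon path and -0.01 e on C5.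

Finally, we put up the same four barriers as the geometry optimisations themselves give them. The oxygen branch has a 0.6 kcal/mol barrier in electronic energy above the separated molecules at B3LYP-D3(BJ)/def2-SVP in the gas phase on the exo nitro-bearing carbon at oxygen path, beside a 0.5 kcal/mol barrier in electronic energy above the separated molecules at B3LYP-D3(BJ)/def2-SVP in the gas phase on the endo nitro-bearing carbon at oxygen path. The carbon branch has a -1.0 kcal/mol barrier in electronic energy above the separated molecules at B3LYP-D3(BJ)/def2-SVP in the gas phase on the endo nitro-bearing carbon at carbon path, beside a -2.3 kcal/mol barrier in electronic energy above the separated molecules at B3LYP-D3(BJ)/def2-SVP in the gas phase on the exo nitro-bearing carbon at carbon path.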